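In `[CH2:6]=[CH:9][CH2:2][S:5][C:7](=[CH2:4])CCC` the sulfur S5 links two unsaturated pieces. On one side stands C7, which carries a propyl chain and a double bond to the methylene C4. On the other side stands an allyl group: the methylene C2 on sulfur, then C9, then the terminal methylene C6. The allyl part has no substituent of its own.

Which bonds must change to reach `[CH2:2]=[CH:9][CH2:6][CH2:4][C:7](=[S:5])CCC`? C4-C6 forms and S5-C2 breaks. C7-S5 rises to a double bond and C2-C9 rises to a double bond. C4-C7 drops to a single bond and C9-C6 drops to a single bond. The reacting atoms form a ring of six atoms at the transition state, in a chair shape.

How high should the climb be? The forecaster reasoned that the bond from sulfur to the allyl carbon is long and weak, so that stretching it would cost little. It reasoned that the large lone pairs of sulfur would help to stabilise the cyclic array. The propyl chain was expected to lower the barrier slightly by supporting the developing thione at C7.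

What should the step give back? The forecaster argued that the pi bond between carbon and sulfur is weak, so that the exchange of bonds would gain only a small amount. The forecaster thought that the strong new carbon-carbon bond and the two alkyl groups on the thione carbon would still leave the product below the reactant.

Before any number, the convention: energies are given in electronic energy at ωB97M-V/def2-TZVP//B3LYP-D3(BJ)/def2-SVP in the gas phase, unless something else is named, and a barrier is counted from the reactant at its lowest located minimum.

From the lowest minimum of the reactant, the saddle point stands as a 26.3 kcal/mol barrier in electronic energy above the reactant at its lowest located minimum at ωB97M-V/def2-TZVP//B3LYP-D3(BJ)/def2-SVP in the gas phase. On the height of the climb: the blind forecast of 24.0 kcal/mol for the barrier in electronic energy above the reactant at its lowest located minimum at ωB97M-V/def2-TZVP//B3LYP-D3(BJ)/def2-SVP in the gas phase came out 2.3 kcal/mol too low.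

What does a different starting point give? The path itself ends in a minimum on the reactant side, and counting from there yields a 26.3 kcal/mol barrier in electronic energy above the minimum at the reactant end of the path at ωB97M-V/def2-TZVP//B3LYP-D3(BJ)/def2-SVP in the gas phase.

Across the step the calculation finds a reaction energy of -3.7 kcal/mol in electronic energy between the separate, relaxed molecules of the two sides at ωB97M-V/def2-TZVP//B3LYP-D3(BJ)/def2-SVP in the gas phase. The blind forecast of -9.0 kcal/mol for the reaction energy in electronic energy between the separate, relaxed molecules of the two sides at ωB97M-V/def2-TZVP//B3LYP-D3(BJ)/def2-SVP in the gas phase came out 5.3 kcal/mol too low.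

What do other levels make of the same geometries? With the saddle point and the minima on both sides kept as optimised at B3LYP-D3(BJ)/def2-SVP, the barrier in electronic energy above the reactant at its lowest located minimum in the gas phase comes to 19.5 kcal/mol at B3LYP-D3(BJ)/def2-SVP, 21.0 kcal/mol at B3LYP-D3(BJ)/def2-TZVP, 20.6 kcal/mol at PBE0-D3(BJ)/def2-SVP, 25.6 kcal/mol at ωB97X-D/6-311+G(d,p) and 26.3 kcal/mol at ωB97M-V/def2-TZVP. Against the geometry's own level, in electronic energy in the gas phase, the change from B3LYP-D3(BJ)/def2-SVP to B3LYP-D3(BJ)/def2-TZVP//B3LYP-D3(BJ)/def2-SVP raises the barrier, counted from the reactant at its lowest located minimum, by 1.4 kcal/mol. With the other hybrid functional, in electronic energy in the gas phase, the change from B3LYP-D3(BJ)/def2-SVP to PBE0-D3(BJ)/def2-SVP//B3LYP-D3(BJ)/def2-SVP raises the barrier, counted from the reactant at its lowest located minimum, by 1.1 kcal/mol. Finally, in electronic energy in the gas phase, the change from B3LYP-D3(BJ)/def2-SVP to ωB97X-D/6-311+G(d,p)//B3LYP-D3(BJ)/def2-SVP raises the barrier, counted from the reactant at its lowest located minimum, by 6.1 kcal/mol.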